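A silyl group and a methyl carbonate group sit on neighbouring carbons of the five-membered ring in `COC(=O)O[C:5]1=[CH:6][CH:9]=[CH:7][C@H:4]1[SiH3:2]`. Silicon, Si2, is attached to C4, the one saturated ring carbon, which also carries a hydrogen, and an oxygen of the carbonate group is attached to C5, one end of the C6-C5 double bond. The ring holds a second double bond, C7-C9, and the single bond C9-C6 links the two. C7, the other ring neighbour of C4, carries a hydrogen and no substituent, and the same is true of C6 and C9. The product is drawn as `COC(=O)O[C:5]1=[CH:4][C@H:7]([SiH3:2])[CH:9]=[CH:6]1`. Here the silyl group stands on C7, C4 carries its hydrogen as a member of a double bond to C5, and the carbonate group is still on C5. The silyl group has therefore passed from one ring carbon to the adjacent one, and the five ring carbons stay linked in the same sequence.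

The bookkeeping of the step can be read off the two drawings. One bond to silicon breaks, Si2-C4, and one forms, Si2-C7. In the ring, C4-C5 rises to a double bond and C9-C6 rises to a double bond. C7-C9 drops to a single bond and C6-C5 drops to a single bond. The ring bond between the two carbons that exchange the silyl group is single in both drawings. C5 is a doubly bonded ring carbon on both sides, its partner being C6 in the reactant and C4 in the product. The silyl group keeps its three hydrogens, and no bond within the carbonate group changes.

How high is the barrier to this single step? No structure was relaxed in a solvent: each number there rests on single points at the gas-phase geometries and is set against the gas phase; energies are electronic, at B3LYP-D3(BJ)/def2-SVP, the barrier counted from the minimum at the reactant end of the path; 0.5 kcal/mol or less counts as about the same. For the passage of silicon from C4 to C7 the calculation gives a barrier of 14.1 kcal/mol in the gas phase. In acetonitrile the conductor-like model lowers the barrier by 0.3 kcal/mol and SMD lowers it by 0.2 kcal/mol: both count as about the same as in the gas phase. In toluene the conductor-like model lowers the barrier by 0.2 kcal/mol and SMD leaves it unchanged to the tenth of a kcal/mol: both count as about the same as in the gas phase. In the conductor-like model the barrier comes out about the same in acetonitrile and in toluene: 0.1 kcal/mol apart. The charges are IAO charges. The labelled atoms are Si2 of the silyl group and the ring carbons C4, C5, C6, C7 and C9 as drawn, and the bonds that change at them are Si2-C4, which breaks, Si2-C7, which forms, C4-C5 and C9-C6, which rise to double bonds, and C7-C9 and C6-C5, which drop to single bonds. The labelled atoms bear about as much charge, whatever its sign, at the transition state as at the reactant end of the path. Of every 100 steps computed alike whose labelled atoms bear about as much charge, signs aside, at the transition state, acetonitrile in the conductor-like model lowers the barrier in 51, leaves it about the same in 33 and raises it in 16: this step is one of the 33 with about the same barrier; in SMD acetonitrile leaves this step's barrier about the same.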